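Could you take me through `CC(=O)[C:2]1=[CH:3][C@@H:1]2[C:4](Cl)=[CH:7][C@H:5]1[C:6](=O)[O:10]2>>O=[C:6]=[O:10].CC(=O)[c:2]1[cH:5][cH:7][c:4](Cl)[cH:1][cH:3]1`: how high is the barrier, and what does the transition state look like?

The forecaster thought at once of the pull toward the products. It reasoned that the six ring carbons would end up in an aromatic ring and that a very stable small molecule would leave. Let us read the drawing the same way, with no calculation at hand.

As drawn, from left to right, this step is a retro-Diels-Alder loss of carbon dioxide from the bicyclic adduct of a 2-pyrone and an alkyne.

Put a finger on C1 and walk round the six-membered carbon ring: C1, C3, C2, C5, C7, C4, and back to C1. Two double bonds are drawn in it, C2-C3 and C4-C7. The acetyl group sits on C2 and the chlorine on C4, and these two atoms stand opposite each other in the ring. A bridge of two atoms spans the ring from C1 to C5: C1 holds the oxygen O10, O10 holds the carbonyl carbon C6, and C6 is joined to C5. Two bonds break, C1-O10 and C5-C6, so the bridge leaves as carbon dioxide, and O10-C6 rises to a double bond. On the right of the arrow you therefore find two molecules: carbon dioxide, and the ring that still bears the acetyl group and the chlorine.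

Now back to the forecast. The forecaster concluded that the transition state should be early, with both breaking bonds stretched only part of the way to separation. It expected C5-C6 to be stretched further than C1-O10. It reasoned that the carbon-carbon separation should run ahead, since C5 would be joining the forming aromatic ring. The forecaster judged the acetyl group and the chlorine too remote to shift the barrier by much. The forecaster inferred its figure for the barrier from the bicyclic lactone type.

With the reasoning from the drawing laid out, let us go through the calculation point by point. In all that comes, unless something else is named, barriers are counted from the minimum at the reactant end of the path and given in electronic energy with zero-point energy, in the gas phase, at ωB97M-V/def2-TZVP//B3LYP-D3(BJ)/def2-SVP.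

How much energy separates the two ends of the step? The calculation gives a reaction energy that comes to -52.0 kcal/mol in electronic energy with zero-point energy between the minima at the two ends of the path at ωB97M-V/def2-TZVP//B3LYP-D3(BJ)/def2-SVP in the gas phase.

And the climb from the reactant to the saddle point? Here the computed path has a barrier that comes to 17.9 kcal/mol in electronic energy with zero-point energy above the minimum at the reactant end of the path at ωB97M-V/def2-TZVP//B3LYP-D3(BJ)/def2-SVP in the gas phase. The blind forecast of 27.0 kcal/mol for the barrier in electronic energy with zero-point energy above the minimum at the reactant end of the path at ωB97M-V/def2-TZVP//B3LYP-D3(BJ)/def2-SVP in the gas phase lies 9.1 kcal/mol over the calculated value.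

Now look at the saddle point itself. The optimised structure there has a single imaginary frequency of 592i cm-1. Of the stretching of the two breaking bonds in the imaginary mode, C5-C6 makes up 44%.

Take the carbon-carbon bond to begin with. The path opens with C5-C6 at 1.55 Å at the reactant end of the path and reaches C5-C6 at 1.74 Å at the transition state. The forecast of 2.25 Å for C5-C6 is 0.51 Å longer than the calculated value.

The carbon-oxygen bond comes next, with C1-O10 at 1.46 Å at the reactant end of the path and then C1-O10 at 1.92 Å at the transition state. The forecast of 2.05 Å for C1-O10 is 0.13 Å longer than the calculated value and counts as a hit.

One more measure is needed now: bond orders are Wiberg bond orders in the IAO basis and charges are IAO charges, at B3LYP-D3(BJ)/def2-SVP. The two breaking bonds carry a bond order of 0.66 for C5-C6 at the transition state and a bond order of 0.46 for C1-O10. In the departing bridge and the ring, the same structure has a bond order of 1.40 for O10-C6 and a bond order of 1.66 for C7-C4.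

Measured between the two ends of the path, C5-C6 has made 28% of its change in bond order, and C1-O10 has made 49% of its change in bond order. The path runs in one stage, and along the path C1-O10 changes before C5-C6. The blind forecast that C5-C6 would run ahead and be stretched further than C1-O10 does not hold. The two breaking bonds have made 38% of their change in bond order on average at the transition state. The blind forecast that the transition state would be early holds: the saddle point is early.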